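I start with what the forecaster could see. It had the two structures, the bonds that change, the level, the medium and the question. It had no number of the calculation. I read the structures the same way, one atom at a time.

The step as drawn is `C[C:6]#[N+:3][CH2-:2].CC(=O)[C:8](C)=[CH2:4]>>CC(=O)[C@:8]1(C)[CH2:2][N:3]=[C:6](C)[CH2:4]1`.

As drawn, from left to right, this step is a 1,3-dipolar cycloaddition of a nitrile ylide to an alkene.

Partner A is `[CH2-:2][N+:3]#[C:6]C`, which bears C2, N3 and C6, and partner B is `[CH2:4]=[C:8](C)C(C)=O`, which bears C4 and C8.

I take partner A. C2 is a methylene end with a formal negative charge. It is bonded to N3, which carries a formal positive charge. N3 is joined to C6 by a triple bond, and C6 bears a methyl group. Now partner B. C4 is a methylene end, double-bonded to C8. C8 bears a methyl group and an acetyl group.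

What must change? Two bonds form, C6-C4 and C2-C8. C4-C8 drops to a single bond. N3 ends with a double bond to C6. That is the whole of the drawn change, and I commit to it. The product is a five-membered ring. The transition state on this path is s-cis: the carbonyl group on C8 has its oxygen on the same side of its bond to C8 as the double bond C4-C8.

Now I follow the forecaster's reasoning. The forecaster reasoned that partner A was a strongly nucleophilic dipole and that partner B was a good acceptor. The forecaster reasoned that C8 was a poor site for C2 because it already carried a methyl group and the acetyl group. It expected C6-C4 to be the shorter contact at the saddle point, and it expected C2-C8 to stay clearly longer. The forecaster concluded that the transition state would be early because the partners were reactive and the ring closure should release a great deal of energy. The forecaster thought the barrier should carry a penalty for the awkward contact at C8. It also expected a cost for lost planarity in partner B.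

I stop there and turn to the calculation. How high is the step? What follows is electronic energy at ωB97M-V/def2-TZVP on geometries from B3LYP-D3(BJ)/def2-SVP in the gas phase, with each barrier counted from the complex of the two partners, wherever nothing else is named.

One set of structures, the saddle point and the minima on both sides as optimised at B3LYP-D3(BJ)/def2-SVP, gives a barrier in electronic energy above the complex of the two partners in the gas phase of 2.0 kcal/mol at B3LYP-D3(BJ)/def2-SVP, 3.5 kcal/mol at B3LYP/6-31G(d), 3.4 kcal/mol at M06-2X/6-311+G(d,p), 0.8 kcal/mol at PBE0-D3(BJ)/def2-SVP and 3.8 kcal/mol at ωB97M-V/def2-TZVP.

The blind forecast of 11.0 kcal/mol for the barrier in electronic energy above the complex of the two partners at ωB97M-V/def2-TZVP//B3LYP-D3(BJ)/def2-SVP in the gas phase turned out 7.2 kcal/mol too high.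

I also want the balance of the whole step. The calculation arrives at a reaction energy that comes to -74.1 kcal/mol between the minima at the two ends of the path, in electronic energy at ωB97M-V/def2-TZVP//B3LYP-D3(BJ)/def2-SVP in the gas phase.

Now the two new bonds. The optimised structure has C6-C4 measuring 2.32 Å at the transition state.

The forecast of 2.20 Å for C6-C4 turned out 0.12 Å too short, which counts as a hit.

The other new bond is C2-C8 measuring 2.85 Å.

The forecast of 2.60 Å for C2-C8 turned out 0.25 Å too short.

For scale, the ring has C6-C4 measuring 1.51 Å at the product end of the path and C2-C8 measuring 1.58 Å.

What does reaching the saddle point cost each partner? The electronic distortion energy of partner A at B3LYP-D3(BJ)/def2-SVP in the gas phase, 5.5 kcal/mol, and that of partner B, 4.5 kcal/mol, are about the same. Against that stands an electronic interaction energy of -12.1 kcal/mol between the two distorted partners at the transition state at B3LYP-D3(BJ)/def2-SVP in the gas phase.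

Next I look at the separate partners and their frontier orbitals. Which pair lies closer? The gap from the HOMO of partner B to the LUMO of partner A at B3LYP-D3(BJ)/def2-SVP, 6.7 eV, is larger than the gap from the HOMO of partner A to the LUMO of partner B at B3LYP-D3(BJ)/def2-SVP, 3.8 eV.

Charge is my next question, and bond orders after it. The bond orders are of Wiberg's kind, in the IAO basis and the charges are IAO charges, at B3LYP-D3(BJ)/def2-SVP.

Partner A has given up 0.20 e of charge at the transition state, and partner B has taken up 0.20 e of charge at the transition state. Atom by atom, I set -0.03 e on C6 at the reactant end of the path beside 0.08 e on C6 at the transition state. I do the same with -0.23 e on C4 at the reactant end of the path and -0.25 e on C4 at the transition state.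

How far have the bonds come? The new bonds carry a C6-C4 bond order of 0.25 and a C2-C8 bond order of 0.12. The old framework shows a C4-C8 bond order of 1.62 and a C2-N3 bond order of 1.50. C6-C4 has covered 22% of the way to its product bond order, and C2-C8 has covered 11% of the way to its product bond order. The two forming bonds have made 16% of their change in bond order on average.

The blind forecast that the transition state would be early holds: this is an early transition state.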